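Groups first, for future me. The reaction as drawn is `CN1[CH2:3][CH:9]=[C:5](c2ccco2)[CH2:6]1>>Cn1[cH:3][cH:9][c:5](-c2ccco2)[cH:6]1.[H][H]`. The ring nitrogen carries a methyl group and is bonded to both C3 and C6, and each of these two carbons gives up a hydrogen. C5 carries a furan ring, attached through the furan carbon next to the furan oxygen, and C5 is bonded to C6. C9 stands between C3 and C5 and carries one hydrogen. As drawn, from left to right, this step is a loss of dihydrogen from a five-membered ring (a 1,4-elimination across the ring).

Now the account, atom by atom. The reactant `CN1[CH2:3][CH:9]=[C:5](c2ccco2)[CH2:6]1` has a five-membered ring of one nitrogen and four carbons, with one double bond in it, C9-C5. C3 and C6 are the two methylene carbons of that ring, each with two hydrogens as drawn. One of the pair on C3 is H3, and one of the pair on C6 is H6. C3 and C6 have no bond to each other: the route between them runs through the nitrogen one way, and through C9 and C5 the other way.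

In this step H3-C3 breaks, C6-H6 breaks, and H3-H6 forms as a new bond. The two hydrogens leave as dihydrogen, `[H][H]`. C3 and C6 each keep one hydrogen.

The ring carbons then rearrange their bonding. Drawn with localised double bonds, C3-C9 rises to a double bond, C5-C6 rises to a double bond, and C9-C5 drops to a single bond. The double bond of the reactant thus gives way to two new ones, one on each side of the ring nitrogen.

The other product, `Cn1[cH:3][cH:9][c:5](-c2ccco2)[cH:6]1`, is a pyrrole that still has all five ring atoms. The methyl group stays on the nitrogen, and the furan ring stays on C5, its own ring bonds drawn as before. Every atom of the reactant is accounted for in these two products.

Energies are electronic, at B3LYP-D3(BJ)/def2-SVP in the gas phase, counted from the minimum at the reactant end of the path; how far a bond has come means the share made of its change in Wiberg bond order between the path's two ends. 45.6 kcal/mol is the barrier, +2.9 kcal/mol the reaction energy. At the saddle point H3-H6 measures 1.12 Å (bond order 0.40), H3-C3 measures 1.52 Å (bond order 0.47) and C6-H6 measures 1.48 Å (bond order 0.49). 45%: so far, on the mean, the three forming and breaking bonds have come at the saddle point; over 128 steps of the class, computed alike, the median is 47%, and the middle eight tenths run from 45% to 55%: this step lies at the lower edge of that span, within a point of its end. Of these steps the half with a reaction energy of +10.1 kcal/mol or under has its saddle points at a median of 45%, the other half at 48%: in this class the bonds have come less far at the saddle points of the less uphill steps; this step is of the less uphill half. Three classes, computed alike and ordered by their median reaction energies, each with that median and, behind it, the median of how far the bonds have come at its saddle points: 274 steps of the kind a retro-Diels-Alder loss of dinitrogen from a 3,6-dihydropyridazine to a diene: -31.5 kcal/mol, 38%; 97 steps of the kind a transfer of two hydrogens from an amine borane to a carbonyl group: -15.3 kcal/mol, 38%; this step's own class, 128 steps: +10.1 kcal/mol, 47%. In this step's class the bonds have come within 8 points of the class's median in eight of ten or more of the steps: so much to allow for on a next step of the class; less far the less uphill that next step is.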